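Notes to self on this cycloaddition. Start from the structures as drawn. The diene `[CH2:7]=[CH:8]/[CH:9]=[CH:2]/SC` carries a methylthio group on C2, one end of the four-carbon chain C2, C9, C8, C7; the other end, C7, is a plain methylene. The partner `[CH2:6]=[CH2:1]` is ethene, C6 and C1, with only hydrogens on both carbons. The product `CS[C@H:2]1[CH:9]=[CH:8][CH2:7][CH2:6][CH2:1]1` is a cyclohexene with the methylthio group on C2, next to the ring double bond.

Bookkeeping of bonds, read from the labelled reaction `CS/[CH:2]=[CH:9]/[CH:8]=[CH2:7].[CH2:6]=[CH2:1]>>CS[C@H:2]1[CH:9]=[CH:8][CH2:7][CH2:6][CH2:1]1`. Two bonds form: C7-C6 is a new bond and C2-C1 is a new bond. C8-C9 rises to a double bond. C7-C8 drops to a single bond, C9-C2 drops to a single bond, and C6-C1 drops to a single bond. At the saddle point the reacting atoms form a ring of six atoms.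

The saddle point and the minima on both sides were optimised at B3LYP-D3(BJ)/def2-SVP; the other levels are single points on those geometries.

Questions to keep open while reading on. How high is the barrier at the geometry's own level? What do the two other levels give for the same saddle point? How much energy is released at each level? Which way does each change of level move the barrier, and by how much?

Convention before any energy: what follows is electronic energy at B3LYP-D3(BJ)/def2-SVP in the gas phase wherever nothing else is named, with each barrier counted from the separated molecules.

Barriers, all three levels in one line: the barrier in electronic energy above the separated molecules in the gas phase, always with the saddle point and the minima on both sides as optimised at B3LYP-D3(BJ)/def2-SVP, comes to 15.4 kcal/mol at B3LYP-D3(BJ)/def2-SVP, 14.9 kcal/mol at B3LYP-D3(BJ)/6-31G(d) and 18.4 kcal/mol at M06-2X/6-311+G(d,p).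

Reaction energies next, same order of levels. At the geometry's own level the calculation finds a reaction energy of -46.6 kcal/mol in electronic energy between the separate, relaxed molecules of the two sides at B3LYP-D3(BJ)/def2-SVP in the gas phase. The single points with the other basis set yield a reaction energy of -47.4 kcal/mol in electronic energy between the separate, relaxed molecules of the two sides at B3LYP-D3(BJ)/6-31G(d)//B3LYP-D3(BJ)/def2-SVP in the gas phase. The third level comes out with a reaction energy of -47.6 kcal/mol in electronic energy between the separate, relaxed molecules of the two sides at M06-2X/6-311+G(d,p)//B3LYP-D3(BJ)/def2-SVP in the gas phase.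

Now the shifts of the barrier against the geometry's own level. For the change of basis set, in electronic energy in the gas phase, the change from B3LYP-D3(BJ)/def2-SVP to B3LYP-D3(BJ)/6-31G(d)//B3LYP-D3(BJ)/def2-SVP moves the barrier, counted from the separated molecules, by 0.6 kcal/mol, which counts as about the same. For the remaining level, in electronic energy in the gas phase, the change from B3LYP-D3(BJ)/def2-SVP to M06-2X/6-311+G(d,p)//B3LYP-D3(BJ)/def2-SVP raises the barrier, counted from the separated molecules, by 2.9 kcal/mol.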